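Question: for this step, how far along its path does the saddle point lie, how does that go with the reaction energy, and where does the step stand among its like?

At the reactant end of the path, before any bond has started to change, two intact molecules are present, and the reaction as drawn is `C[C:4](=[O:5])[C:3](c1ccco1)=[C:9]=[O:7].C[C:6]#[CH:8]>>C[c:4]1[o:5][c:6](C)[cH:8][c:9](=[O:7])[c:3]1-c1ccco1`. As drawn, from left to right, this step is a [4+2] cycloaddition of an alpha-oxoketene with an alkyne to a 4H-pyran-4-one.

The molecule `C[C:4](=[O:5])[C:3](c1ccco1)=[C:9]=[O:7]` is the alpha-oxoketene. Its central carbon C3 carries three groups: the ketene carbon C9, which is doubly bonded to both C3 and O7; the carbon C4 of an acetyl group, whose oxygen is O5 and which also bears a methyl group; and a furan ring, attached through the ring carbon next to the furan oxygen. The molecule `C[C:6]#[CH:8]` is propyne, the alkyne. Its triple bond joins C6, which bears a methyl group, to C8, which bears a hydrogen atom.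

Read along the chain O5, C4, C3, C9, the alpha-oxoketene offers four atoms. The alkyne offers two, C6 and C8. Two bonds form. O5-C6 is a new bond between the acetyl oxygen and the alkyne carbon bearing the methyl group. C9-C8 is a new bond between the ketene carbon and the alkyne carbon bearing hydrogen. No bond breaks as drawn.

Inside the chain the drawn bonds shift. O5-C4 drops to a single bond, C4-C3 rises to a double bond, and C3-C9 drops to a single bond. On the alkyne side, C6-C8 drops to a double bond.

The product is `C[c:6]1[cH:8][c:9](=[O:7])[c:3](-c2ccco2)[c:4](C)[o:5]1`, and it contains a six-membered ring. Going round that ring, the atoms are O5, C6, C8, C9, C3 and C4. O5 is the ring oxygen, and its two neighbours, C4 and C6, each bear a methyl group. C8 bears the hydrogen atom, C9 bears O7 as its carbonyl oxygen, and C3 bears the furan ring. The furan ring and both methyl groups are unchanged between the two ends as drawn.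

How far a bond has come means the share that it has made of its change in Wiberg bond order between the path's two ends; energies are electronic, at B3LYP-D3(BJ)/def2-SVP, in the gas phase, counted from the complex of the two partners. 19.6 kcal/mol is the barrier, -61.7 kcal/mol the reaction energy. At the saddle point O5-C6 measures 2.38 Å (bond order 0.10) and C9-C8 measures 1.96 Å (bond order 0.40). There the two forming bonds have come 23% of their way on the mean; in its class, 102 steps computed alike, the median is 24% and eight of ten lie between 15% and 27%: this step lies inside that span. These steps split at their median reaction energy, -58.8 kcal/mol: the more downhill half has its saddle points at a median of 21%, the other half at 26%: in this class the bonds have come less far at the saddle points of the more downhill steps; this step is of the more downhill half. Three classes, computed alike and ordered by their median reaction energies, each with that median and, behind it, the median of how far the bonds have come at its saddle points: this step's own class, 102 steps: -58.8 kcal/mol, 24%; 327 steps of the kind a retro-Diels-Alder loss of dinitrogen from a 3,6-dihydropyridazine to a diene: -31.5 kcal/mol, 39%; 209 steps of the kind a [1,5]-sigmatropic shift of a silyl group around a cyclopentadiene ring: +1.8 kcal/mol, 51%. Over the steps of this step's class the bond in O5-C6's place is the further along at the saddle point in 0 of every 100, the one in C9-C8's place in 81; in 19 the two are level or no call can be made; in this step C9-C8 is the further along. Within 9 points of the median of this step's class: there lie eight of ten or more of its steps, and so much a next step of the class has to allow for; less far the more downhill that next step is. On the same geometries the more reliable ωB97M-V/def2-TZVP gives this step a barrier of 25.2 kcal/mol and a reaction energy of -54.7 kcal/mol. At ωB97M-V/def2-TZVP the median reaction energy for this step's class would be about -55 kcal/mol in place of -58.8 kcal/mol.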